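The bonds to be made and changed are those of the reaction as drawn, `FC(F)(F)[C:5]#[N+:4][O-:8].CO[C@@H](C)[CH:9]=[O:2]>>CO[C@@H](C)[C@H:9]1[O:8][N:4]=[C:5](C(F)(F)F)[O:2]1`. As drawn, from left to right, this step is a 1,3-dipolar cycloaddition of a nitrile oxide to a carbonyl group. Two bonds form, C5-O2 and O8-C9, and none of the drawn bonds breaks. C5-N4 drops from a triple to a double bond, and O2-C9 drops to a single bond. O8-N4 is drawn as a single bond on both sides. The first molecule, `FC(F)(F)[C:5]#[N+:4][O-:8]`, is a nitrile oxide: C5 carries a trifluoromethyl group and is triply bonded to N4, N4 carries a formal positive charge, and O8, bonded to N4, carries a formal negative charge. The second molecule, `CO[C@@H](C)[CH:9]=[O:2]`, is an aldehyde: C9 bears one hydrogen, the double bond to O2 and a neighbouring carbon that is a stereocentre. That neighbouring carbon holds a methoxy group, a methyl group and a hydrogen, and the methoxy group is one carbon removed from C9. Each end of the nitrile oxide unit meets a different atom of the carbonyl group: C5 meets O2, and O8 meets C9. The product, `CO[C@@H](C)[C@H:9]1[O:8][N:4]=[C:5](C(F)(F)F)[O:2]1`, holds a new five-membered ring of C9, O8, N4, C5 and O2, and it carries no formal charges. In this ring C5 bears the trifluoromethyl group, O2 and a double bond to N4, while C9 bears a hydrogen, O2, O8 and the side chain, and is a second stereocentre with its configuration drawn. Barriers from the separated molecules, in electronic energy, in the gas phase, on geometries optimised at B3LYP-D3(BJ)/def2-SVP. At M06-2X/def2-TZVP this step's barrier is 16.1 kcal/mol, at ωB97M-V/def2-TZVP 13.2 kcal/mol: a move by -2.9 kcal/mol. Among the 42 steps of its class computed alike the median move is -3.3 kcal/mol; between -3.6 kcal/mol and -2.8 kcal/mol lie eight of ten: this step lies inside that span. In eight of ten or more of these steps the class's median, added to the barrier at M06-2X/def2-TZVP, gave the barrier at ωB97M-V/def2-TZVP to within 0.5 kcal/mol: on a next step of the class computed alike allow for that much. On this step itself 16.1 kcal/mol with the median added gives 12.8 kcal/mol, 0.4 kcal/mol from the 13.2 kcal/mol at ωB97M-V/def2-TZVP: within that allowance; taken as it is, the barrier at M06-2X/def2-TZVP misses that at ωB97M-V/def2-TZVP by 2.9 kcal/mol; this step is one of the 42 steps counted.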